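`O=[C:5]1[C@H:11]2[C:7](c3ccccc3)=[CH:1][C@@H:10]([O:4]1)[CH:8]=[C:9]2C(F)(F)F>>O=[C:5]=[O:4].FC(F)(F)[c:9]1[cH:11][c:7](-c2ccccc2)[cH:1][cH:10][cH:8]1`

`O=[C:5]1[C@@H:11]2[C:7](c3ccccc3)=[CH:1][C@H:10]([O:4]1)[CH:8]=[C:9]2CO>>O=[C:5]=[O:4].OC[c:9]1[cH:11][c:7](-c2ccccc2)[cH:1][cH:10][cH:8]1`

The pair shown is made of two reactions of a single class: each time, from left to right as drawn, a retro-Diels-Alder loss of carbon dioxide from the bicyclic adduct of a 2-pyrone and an alkyne.

In both the trifluoromethyl member and the hydroxymethyl member, the left-hand side is a bicyclic lactone with a phenyl group on C7. Its bridgehead atoms C11 and C10 are joined by three bridges: C7-C1 and C9-C8, each drawn as a double bond, and the lactone bridge of C5 and O4. The right-hand side of each reaction is two separate molecules. One is carbon dioxide, which holds C5, O4 and the carbonyl oxygen. The other is a benzene ring of C9, C11, C7, C1, C10 and C8, with the phenyl group on C7. Two bonds are gone: C11-C5 and C10-O4. No bond joins atoms that were unconnected on the left-hand side. O4-C5 rises to a double bond. C11-C7, C11-C9, C1-C10 and C10-C8 gain double-bond character in the new ring, and C7-C1 and C9-C8, double bonds on the left-hand side, become bonds of that ring.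

The one changed group stands on C9: a trifluoromethyl group in the trifluoromethyl member, a hydroxymethyl group in the hydroxymethyl member. On the left-hand side, C9 is one end of the C9-C8 double bond and is bonded to C11, the bridgehead that loses C5, so the group sits next to that bridgehead. C8 stands between C9 and C10, the bridgehead that loses O4. On the right-hand side, the group is on ring atom C9, with C11 between it and C7.

For both members the reaction energy is taken between the separate, relaxed molecules of the two sides, right-hand side less left-hand side; reactants and products keep the structures optimised at B3LYP-D3(BJ)/def2-SVP, at whichever level their energy is computed; the reaction energies compared are electronic ones, for the gas phase; a difference of 1.0 kcal/mol or less is too close to call; above that, the lower reaction energy is the more negative or less positive one.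

The trifluoromethyl member's reaction energy at M06-2X/def2-TZVP amounts to -46.5 kcal/mol, the hydroxymethyl member's to -43.0 kcal/mol; the difference comes to 3.5 kcal/mol, and the lower value belongs to the trifluoromethyl member.

The trifluoromethyl member has a reaction energy of -43.6 kcal/mol at ωB97M-V/def2-TZVP, the hydroxymethyl member one of -40.3 kcal/mol; the two differ by 3.3 kcal/mol, with the trifluoromethyl member the lower.

Subtracting the trifluoromethyl member's reaction energy from the hydroxymethyl member's gives the energy of a formal exchange: the hydroxymethyl member's reaction forwards, the trifluoromethyl member's backwards.

On going from M06-2X/def2-TZVP to ωB97M-V/def2-TZVP the reaction energy of the trifluoromethyl member shifts by +2.9 kcal/mol, the one of the hydroxymethyl member by +2.7 kcal/mol; that takes the difference from +3.5 kcal/mol to +3.3 kcal/mol: a change of 0.2 kcal/mol.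

For this class the count runs over 329 pairs, which draw on 247 reactions: by size, reaction energies shift by 2.7 kcal/mol in the median and differences change by 0.2 kcal/mol; eight in ten differences change by no more than 0.3 kcal/mol; ranking is possible at M06-2X/def2-TZVP for 245 pairs: at ωB97M-V/def2-TZVP the ranking comes out the same in 231, opposite in none, too close to call in 14; this pair was itself counted for the class.

On a further pair from this class, take the difference as it stands at M06-2X/def2-TZVP and use that value at ωB97M-V/def2-TZVP: eight pairs out of ten stay within 0.3 kcal/mol; the ranking is kept in 231 of 245 ranked pairs; a difference changes by 0.2 kcal/mol in the median, a reaction energy on its own shifts by 2.7 kcal/mol: at least twice as much; the accuracy of either level is not what these counts test.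

This pair: a change of 0.2 kcal/mol in the difference, within the 0.3 kcal/mol that covers eight pairs in ten; the trifluoromethyl member stays the lower member, at M06-2X/def2-TZVP and at ωB97M-V/def2-TZVP.

How often such an estimate holds was counted on some computed cases of the class; for further cases it may hold less often.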